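Two bonds change in our step, and you can read both off the drawn reaction: `C(CN(C)C)[C@H]1Oc2c[n:4]cc(Cl)c2C(N(C)C1)=O.C[CH2:5][Br:1]>>C1(c2c(c[n+:4]([CH2:5]C)cc2O[C@H](CCN(C)C)CN1C)Cl)=O.[Br-:1]`. N4-C5 forms and C5-Br1 breaks. What happens here is a halide displacement at carbon by the ring nitrogen of a pyridine-type ring. Look at the two sides. In the reactants N4 is an uncharged ring nitrogen, and C5 is the methylene carbon of the bromoethane, bonded to Br1. In the products N4 bears a positive charge and the ethyl group, and Br1 stands alone as bromide.

What is open? How high is the barrier of this step? And when somebody quotes one number for it, which kind of energy is that, and counted from where? One saddle point can carry several numbers, all of them correct.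

The structures and energies were computed with a neural network potential, OrbMol v2. Mark the terms of our count: gas-phase electronic energy is meant, counted from the separate molecules, where nothing else is named. How high, then? The saddle point carries a 31.0 kcal/mol barrier, in electronic energy, above the separated molecules. The barrier belongs to a single initial conformer.

Now leave the bare electronic energy for the next kind that the calculation offers, which uses low modes after Grimme. In that treatment each vibration's entropy lies between that of a harmonic oscillator and that of a free rotor, the softer the vibration, the closer to the rotor, while zero-point energy and enthalpy stay harmonic. Which number comes out? The saddle point carries a 42.9 kcal/mol barrier, in free energy (low modes treated after Grimme, at 298 K and 1 atm), above the isolated molecules. In free energy, the barrier counted from the separate molecules stands 11.9 kcal/mol above its value in electronic energy.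

Now the second question: from where do you count? The same saddle point also carries a 33.6 kcal/mol barrier, in electronic energy, above the partners' complex. The electronic barrier is 2.6 kcal/mol higher from the partners' complex than from the separated molecules. Switch the kind of energy again, and you read a 35.0 kcal/mol barrier, in free energy, above the complex of both partners. The potential imitates ωB97M-V with def2-TZVPD.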